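`COC(OC)[C@@:8]1(C)[CH2:4][N:3](C)[C:1]1=O`

Two bonds have to break, C8-C1 and C4-N3, and the drawing of the step is this: `COC(OC)[C@@:8]1(C)[CH2:4][N:3](C)[C:1]1=O>>COC(OC)[C:8](C)=[CH2:4].C[N:3]=[C:1]=O`. As drawn, from left to right, this step is a [2+2] cycloreversion of a beta-lactam to an alkene and an isocyanate. The drawn reactant holds a four-membered ring. Going round it, C8 is joined to C4, C4 to N3, N3 to C1, and C1 back to C8. C8 carries a methyl group and a dimethoxymethyl group, C4 is a methylene, N3 carries a methyl group, and C1 is the carbonyl carbon. On the product side, C8-C4 rises to a double bond in the alkene and N3-C1 rises to a double bond in the isocyanate.

Nothing in the drawing says whether the two breaking bonds go in a single event, or whether one goes and leaves an intermediate behind. So the first thing to establish is the shape of the path: does the ring come apart in one stage or in two? Along the path the bonds change in one stage.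

How stretched are the two bonds at the saddle point? The calculation starts from a C8-C1 distance of 1.55 Å at the reactant end of the path and a C4-N3 distance of 1.46 Å. Next comes 1.90 Å for C8-C1 and 2.26 Å for C4-N3 at the transition state. Two distances of two different bonds are still two separate measures, and a common scale is needed to compare their progress. Bond orders are Wiberg bond orders in the IAO basis and charges are IAO charges, at B3LYP-D3(BJ)/def2-SVP. The saddle point has C8-C1 with a bond order of 0.43 at the transition state and C4-N3 with a bond order of 0.21. How far along the way to the products does that put each bond? C8-C1 has covered 51% of the way to its product bond order, and C4-N3 has covered 78% of the way to its product bond order. And over the whole path, what is the sequence of the two bonds? Along the path C4-N3 changes before C8-C1.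

Where, then, does the saddle point lie between reactant and products? The two breaking bonds have made 65% of their change in bond order on average at the transition state, and this is a late transition state.

With C4-N3 going, which of its two atoms takes up the charge? The path begins with a charge of -0.18 e on N3 at the reactant end of the path and a charge of -0.14 e on C4. The two atoms then carry a charge of -0.41 e on N3 at the transition state and a charge of -0.09 e on C4.

Only now does the cost come in. Energies are given in electronic energy at ωB97X-D/def2-TZVP//B3LYP-D3(BJ)/def2-SVP in the gas phase and a barrier is counted from the minimum at the reactant end of the path, unless something else is named. How high is the climb to this structure? The calculation gives a barrier that comes to 61.2 kcal/mol above the minimum at the reactant end of the path, in electronic energy at ωB97X-D/def2-TZVP//B3LYP-D3(BJ)/def2-SVP in the gas phase. And where does the step end? It ends with a 13.0 kcal/mol reaction energy between the minima at the two ends of the path, in electronic energy at ωB97X-D/def2-TZVP//B3LYP-D3(BJ)/def2-SVP in the gas phase.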